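`C/[N+:1]([CH2-:9])=[CH:2]/[C:6](C)=O.COCC[C:7]#[CH:10]`

The one change sits on the alkyne: a methoxymethyl group in one member, a trifluoromethyl group in the other, each on the methylene carbon attached to C7. Everything else is shared. The methoxymethyl member runs as `C/[N+:1]([CH2-:9])=[CH:2]/[C:6](C)=O.COCC[C:7]#[CH:10]>>COCC[C:7]1=[CH:10][C@H:2]([C:6](C)=O)[N:1](C)[CH2:9]1` and the trifluoromethyl member as `C/[N+:1]([CH2-:9])=[CH:2]/[C:6](C)=[O:3].FC(F)(F)C[C:7]#[CH:10]>>C[N:1]1[CH2:9][C:7](CC(F)(F)F)=[CH:10][C@@H:2]1[C:6](C)=[O:3]`. The other molecule is `C/[N+:1]([CH2-:9])=[CH:2]/[C:6](C)=O` in both, with C9 as the methylene end, N1 bonded to it, and C2 carrying the acetyl group through C6.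

Reading the drawing: two bonds form, C2-C10 and C9-C7. The terminal alkyne carbon C10 goes to C2, and the inner alkyne carbon C7 goes to C9. The product carries a five-membered ring with one nitrogen in it.

Now, where is the varied group relative to all this? Neither C7 nor C10 carries it. C7 carries the methylene, and the group hangs on that methylene. So the change sits one atom removed from an atom that gains a bond, and it is never part of the new ring.

Open questions for me. What does a change at that position do to the barrier? Is C9-C7, the forming bond at the end nearest the group, touched differently from C2-C10? Does the step end at a different energy?

Convention for these notes: unless the sentence names something else, read every energy as electronic energy at ωB97M-V/def2-TZVP on geometries from B3LYP-D3(BJ)/def2-SVP in the gas phase and every barrier as measured from the separated molecules. In the calculation, from the trifluoromethyl member to the methoxymethyl member the barrier in electronic energy above the separated molecules at ωB97M-V/def2-TZVP//B3LYP-D3(BJ)/def2-SVP in the gas phase goes up by 3.2 kcal/mol, from 5.3 kcal/mol to 8.5 kcal/mol.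

On to each transition state. The trifluoromethyl member has an s-cis transition state, and the methoxymethyl member has an s-cis one as well. C9-C7 is the bond to ask about, then C2-C10: how far has each come in each member? A note on the scheme: the bond orders are of Wiberg's kind, in the IAO basis, at B3LYP-D3(BJ)/def2-SVP. For the position on the path, the transition state is early in both members, and for the bonds, the two members are about the same in the mean share of their change in bond order that the two forming bonds have made, the share of its change in bond order that C2-C10 has made, the share of its change in bond order that C9-C7 has made and the synchronicity, all at the transition state.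

Where does the step end? Each member closes its ring, and here the reaction energy in electronic energy between the separate, relaxed molecules of the two sides at ωB97M-V/def2-TZVP//B3LYP-D3(BJ)/def2-SVP in the gas phase for the methoxymethyl member, -69.7 kcal/mol, is higher than that for the trifluoromethyl member, -72.8 kcal/mol.

One last thing to set beside the barrier figures from above: the barrier in electronic energy above the separated molecules at B3LYP-D3(BJ)/def2-SVP in the gas phase for the trifluoromethyl member, 1.5 kcal/mol, is lower than that for the methoxymethyl member, 4.1 kcal/mol.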